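On the left, `C[N-:5][N+:6]#[C:2]C(F)(F)F` is a chain of three reacting atoms. N5 at one end carries a methyl group and a formal negative charge, N6 in the middle carries a formal positive charge, and C2 at the other end carries a trifluoromethyl group. C2 and N6 share a triple bond. In `[CH:9]#[C:3]B(OC)OC` a triple bond joins C3 and C9. C3 carries a boron atom with two methoxy groups, and C9 carries a hydrogen.

The step as drawn is `C[N-:5][N+:6]#[C:2]C(F)(F)F.COB(OC)[C:3]#[CH:9]>>COB(OC)[c:3]1[n:5](C)[n:6][c:2](C(F)(F)F)[cH:9]1`.

As drawn, from left to right, this step is a 1,3-dipolar cycloaddition of a nitrile imine to an alkyne.

Which bonds must appear? C2-C9 and N5-C3 are the two new bonds, and they close a ring of five atoms: C3, N5, N6, C2 and C9. In the drawn product the boron atom stays on C3, beside the methylated N5, and the trifluoromethyl group stays on C2, beside N6.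

How easy should the step be, seen from the structures alone? The forecaster reasoned that nitrile imines were reactive dipoles. It thought the trifluoromethyl group made this one more reactive still. It judged the boron-bearing alkyne a small, activated partner. From these points the forecaster inferred a value for the barrier above the complex.

How much energy should the step release? The forecaster reasoned that two pi bonds would be traded for two sigma bonds. It also expected a pyrazole ring to be created from a linear dipole and an alkyne. The forecaster concluded that the reaction energy should be negative.

What does the calculation say of the climb? The level is ωB97M-V/def2-TZVP//B3LYP-D3(BJ)/def2-SVP in the gas phase and the energies are given in electronic energy, unless something else is named; a barrier is counted from the complex of the two partners. The calculation gives an 8.0 kcal/mol barrier in electronic energy above the complex of the two partners at ωB97M-V/def2-TZVP//B3LYP-D3(BJ)/def2-SVP in the gas phase. The blind forecast of 12.0 kcal/mol for the barrier in electronic energy above the complex of the two partners at ωB97M-V/def2-TZVP//B3LYP-D3(BJ)/def2-SVP in the gas phase came out 4.0 kcal/mol too high.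

What happens to this number as the kind of energy changes? With the zero-point term comes a 7.7 kcal/mol barrier in electronic energy with zero-point energy above the complex of the two partners at ωB97M-V/def2-TZVP//B3LYP-D3(BJ)/def2-SVP in the gas phase. Enthalpy gives a 7.0 kcal/mol barrier in enthalpy above the complex of the two partners at ωB97M-V/def2-TZVP//B3LYP-D3(BJ)/def2-SVP in the gas phase. The free energy gives an 8.3 kcal/mol barrier in free energy (harmonic, 1 atm) above the complex of the two partners at ωB97M-V/def2-TZVP//B3LYP-D3(BJ)/def2-SVP in the gas phase. The low-mode treatment gives an 8.3 kcal/mol barrier in free energy (low modes after Grimme, 1 atm) above the complex of the two partners at ωB97M-V/def2-TZVP//B3LYP-D3(BJ)/def2-SVP in the gas phase.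

The standard state of a free energy for dissolved species is the reference concentration to which each species is referred, in place of a reference pressure. The molar standard state gives an 8.3 kcal/mol barrier in free energy (harmonic, 1 M) above the complex of the two partners at ωB97M-V/def2-TZVP//B3LYP-D3(BJ)/def2-SVP in the gas phase. The low-mode treatment at that standard state brings an 8.3 kcal/mol barrier in free energy (low modes after Grimme, 1 M) above the complex of the two partners at ωB97M-V/def2-TZVP//B3LYP-D3(BJ)/def2-SVP in the gas phase.

Where does the path end? Its last structure is the ring `COB(OC)c1cc(C(F)(F)F)nn1C`. The step has a reaction energy of -106.1 kcal/mol in electronic energy between the minima at the two ends of the path at B3LYP-D3(BJ)/def2-SVP in the gas phase. The calculation also reaches a reaction energy of -109.6 kcal/mol in electronic energy between the minima at the two ends of the path at ωB97M-V/def2-TZVP//B3LYP-D3(BJ)/def2-SVP in the gas phase. The blind forecast of -78.0 kcal/mol for the reaction energy in electronic energy between the minima at the two ends of the path at ωB97M-V/def2-TZVP//B3LYP-D3(BJ)/def2-SVP in the gas phase came out 31.6 kcal/mol too high.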